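In `C[C:8](=[CH2:7])[C:6](F)=[CH2:3].CCC[CH:5]=[O:9]>>CCC[C@@H:5]1[CH2:3][C:6](F)=[C:8](C)[CH2:7][O:9]1`, a fluorine sits on C6, next to the methylene end C3, and a methyl group sits on C8, next to the methylene end C7. The carbonyl carbon C5 carries a propyl group and is double-bonded to O9.

Which bonds change? C3-C5 and C7-O9 form, and a ring of six atoms closes. C5-O9, C3-C6 and C8-C7 each drop to a single bond, and C6-C8 rises to a double bond. The step drawn here, read from left to right, is a hetero-Diels-Alder reaction of a diene with a heterodienophile.

How hard should this be? The forecaster reasoned that a plain aldehyde is a poor partner for a neutral diene. It argued that the strong carbon-oxygen double bond would resist disruption. The forecaster judged that the methyl group would donate only modestly and that the two effects of the fluorine would roughly cancel. The barrier should therefore stand considerably above that of a comparable all-carbon reaction.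

Which way should the energy go overall? The forecaster reasoned that two pi bonds would be traded for two sigma bonds. It expected the new carbon-oxygen sigma bond to make up for the lost carbon-oxygen pi bond only in part. The step should therefore be clearly downhill but should fall short of its all-carbon analogue.

How high is the saddle point? What follows is electronic energy at ωB97M-V/def2-TZVP on geometries from B3LYP-D3(BJ)/def2-SVP in the gas phase, with each barrier counted from the separated molecules, wherever nothing else is named. This step's numbers are for its exo transition state. The calculation places it at a barrier of 27.3 kcal/mol at ωB97M-V/def2-TZVP//B3LYP-D3(BJ)/def2-SVP in the gas phase, in electronic energy, above the separated molecules. On that height, the blind forecast of 27.0 kcal/mol for the barrier in electronic energy above the separated molecules at ωB97M-V/def2-TZVP//B3LYP-D3(BJ)/def2-SVP in the gas phase was 0.3 kcal/mol too low, which counts as a hit.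

What does the climb become in other kinds of energy? Zero-point energy is the vibrational energy that a molecule keeps in its lowest vibrational state. With that term included, the saddle point stands at a barrier of 29.0 kcal/mol at ωB97M-V/def2-TZVP//B3LYP-D3(BJ)/def2-SVP in the gas phase, in electronic energy with zero-point energy, above the separated molecules. Enthalpy brings a barrier of 28.4 kcal/mol at ωB97M-V/def2-TZVP//B3LYP-D3(BJ)/def2-SVP in the gas phase, in enthalpy, above the separated molecules. Free energy brings a barrier of 41.4 kcal/mol at ωB97M-V/def2-TZVP//B3LYP-D3(BJ)/def2-SVP in the gas phase, in free energy (harmonic, 1 atm), above the separated molecules. A change of standard state gives a barrier of 39.5 kcal/mol at ωB97M-V/def2-TZVP//B3LYP-D3(BJ)/def2-SVP in the gas phase, in free energy (harmonic, 1 M), above the separated molecules. The treatment of low modes gives a barrier of 42.2 kcal/mol at ωB97M-V/def2-TZVP//B3LYP-D3(BJ)/def2-SVP in the gas phase, in free energy (low modes after Grimme, 1 atm), above the separated molecules. With both changes the climb comes to a barrier of 40.3 kcal/mol at ωB97M-V/def2-TZVP//B3LYP-D3(BJ)/def2-SVP in the gas phase, in free energy (low modes after Grimme, 1 M), above the separated molecules.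

What do other levels give? Level after level on the same structures (the saddle point and the minima on both sides, from B3LYP-D3(BJ)/def2-SVP), the barrier in electronic energy above the separated molecules in the gas phase reads 22.2 kcal/mol at B3LYP-D3(BJ)/def2-SVP, 21.1 kcal/mol at B3LYP-D3(BJ)/6-31G(d), 20.4 kcal/mol at PBE0-D3(BJ)/def2-SVP, 22.3 kcal/mol at PBE0-D3(BJ)/def2-TZVP and 27.3 kcal/mol at ωB97M-V/def2-TZVP. Counted as shifts, with B3LYP-D3(BJ)/def2-SVP as the reference, B3LYP-D3(BJ)/6-31G(d)//B3LYP-D3(BJ)/def2-SVP gives a barrier, counted from the separated molecules, that is 1.1 kcal/mol lower, in electronic energy in the gas phase. In the same way, with B3LYP-D3(BJ)/def2-SVP as the reference, PBE0-D3(BJ)/def2-SVP//B3LYP-D3(BJ)/def2-SVP gives a barrier, counted from the separated molecules, that is 1.8 kcal/mol lower, in electronic energy in the gas phase. Likewise, with B3LYP-D3(BJ)/def2-SVP as the reference, PBE0-D3(BJ)/def2-TZVP//B3LYP-D3(BJ)/def2-SVP moves the barrier, counted from the separated molecules, by no more than 0.1 kcal/mol, in electronic energy in the gas phase: the two values count as about the same.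

How far does a continuum solvent move the barrier? At B3LYP-D3(BJ)/def2-SVP, in electronic energy, a conductor-like polarizable continuum model of acetonitrile in place of the gas phase raises the barrier, counted from the separated molecules, by 1.3 kcal/mol. Next, at B3LYP-D3(BJ)/def2-SVP, in electronic energy, the SMD (solvation model based on density) continuum model of acetonitrile in place of the gas phase moves the barrier, counted from the separated molecules, by 0.7 kcal/mol: the two values count as about the same. For the other solvent, at B3LYP-D3(BJ)/def2-SVP, in electronic energy, a conductor-like polarizable continuum model of toluene in place of the gas phase moves the barrier, counted from the separated molecules, by 0.7 kcal/mol: the two values count as about the same. Finally, at B3LYP-D3(BJ)/def2-SVP, in electronic energy, the SMD (solvation model based on density) continuum model of toluene in place of the gas phase moves the barrier, counted from the separated molecules, by 0.4 kcal/mol: the two values count as about the same.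

Where does the step lead? The step has a -25.5 kcal/mol reaction energy at B3LYP-D3(BJ)/def2-SVP in the gas phase, in electronic energy, between the minima at the two ends of the path. The path ends with a -27.2 kcal/mol reaction energy at ωB97M-V/def2-TZVP//B3LYP-D3(BJ)/def2-SVP in the gas phase, in electronic energy, between the minima at the two ends of the path. The molecules give a -27.7 kcal/mol reaction energy at ωB97M-V/def2-TZVP//B3LYP-D3(BJ)/def2-SVP in the gas phase, in electronic energy, between the separate, relaxed molecules of the two sides. The blind forecast of -16.0 kcal/mol for the reaction energy in electronic energy between the separate, relaxed molecules of the two sides at ωB97M-V/def2-TZVP//B3LYP-D3(BJ)/def2-SVP in the gas phase was 11.7 kcal/mol too high.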